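I start with the ring in which the bonds change, six reacting atoms at the saddle point of `F/[CH:5]=[CH:4]/[CH:3]=[CH2:6].N#Cc1cccc([CH:9]=[O:2])c1>>N#Cc1cccc([C@@H:9]2[C@H:5](F)[CH:4]=[CH:3][CH2:6][O:2]2)c1`. Going round, they are C5, C4, C3, C6, O2 and C9. The step drawn here, read from left to right, is a hetero-Diels-Alder reaction of a diene with a heterodienophile.

I read the drawing next. C5 carries the fluorine. C6 is the methylene end of the diene. C9 is the aldehyde carbon on the benzene ring with the cyano group, and O2 is its oxygen. Two bonds form: C5-C9 and C6-O2. C9-O2 drops to a single bond. C5-C4 drops to a single bond, and so does C3-C6. C4-C3 rises to a double bond. That settles the bookkeeping.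

The saddle point is endo. It and the minima on both sides were optimised at B3LYP-D3(BJ)/def2-SVP, in gas phase. Every other level I use is a single point on those geometries. So I have three questions. How high is the barrier at the geometry's own level? What does each other level give? How far does each value stand from the first one?

Unless the sentence names something else, read every energy as electronic energy at B3LYP-D3(BJ)/def2-SVP in the gas phase and every barrier as measured from the separated molecules.

I take the geometry's own level to begin with. For these structures, the calculation arrives at an 18.4 kcal/mol barrier in electronic energy above the separated molecules at B3LYP-D3(BJ)/def2-SVP in the gas phase. I keep the structures and turn to the next name on my list. Here the saddle point carries a 27.9 kcal/mol barrier in electronic energy above the separated molecules at B3LYP/def2-SVP//B3LYP-D3(BJ)/def2-SVP in the gas phase. Then I go to the other basis set, where the calculation yields a 17.8 kcal/mol barrier in electronic energy above the separated molecules at B3LYP-D3(BJ)/6-31G(d)//B3LYP-D3(BJ)/def2-SVP in the gas phase. A new name on that basis set comes next, and it brings a 20.1 kcal/mol barrier in electronic energy above the separated molecules at M06-2X/6-31G(d)//B3LYP-D3(BJ)/def2-SVP in the gas phase. Back on the first basis set, one level remains, with a 22.1 kcal/mol barrier in electronic energy above the separated molecules at ωB97X-D/def2-SVP//B3LYP-D3(BJ)/def2-SVP in the gas phase.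

Now the two ends of the path. What separates the product from the two reactants? I use the same order. I begin with a -22.2 kcal/mol reaction energy in electronic energy between the separate, relaxed molecules of the two sides at B3LYP-D3(BJ)/def2-SVP in the gas phase. The next entry is a -15.6 kcal/mol reaction energy in electronic energy between the separate, relaxed molecules of the two sides at B3LYP/def2-SVP//B3LYP-D3(BJ)/def2-SVP in the gas phase. Then I write down a -22.3 kcal/mol reaction energy in electronic energy between the separate, relaxed molecules of the two sides at B3LYP-D3(BJ)/6-31G(d)//B3LYP-D3(BJ)/def2-SVP in the gas phase. After that I have a -29.2 kcal/mol reaction energy in electronic energy between the separate, relaxed molecules of the two sides at M06-2X/6-31G(d)//B3LYP-D3(BJ)/def2-SVP in the gas phase. I close this list with a -27.9 kcal/mol reaction energy in electronic energy between the separate, relaxed molecules of the two sides at ωB97X-D/def2-SVP//B3LYP-D3(BJ)/def2-SVP in the gas phase.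

Now I go back to the barriers and set each one against the geometry's own level, keeping the order. For the level without the dispersion term in its name, from B3LYP-D3(BJ)/def2-SVP to B3LYP/def2-SVP//B3LYP-D3(BJ)/def2-SVP the barrier, counted from the separated molecules, rises by 9.5 kcal/mol; both barriers are in electronic energy in the gas phase. I move to the other basis set: from B3LYP-D3(BJ)/def2-SVP to B3LYP-D3(BJ)/6-31G(d)//B3LYP-D3(BJ)/def2-SVP the barrier, counted from the separated molecules, moves by 0.6 kcal/mol: the two values count as about the same; both barriers are in electronic energy in the gas phase. I take the next name on that basis set: from B3LYP-D3(BJ)/def2-SVP to M06-2X/6-31G(d)//B3LYP-D3(BJ)/def2-SVP the barrier, counted from the separated molecules, rises by 1.7 kcal/mol; both barriers are in electronic energy in the gas phase. One comparison remains: from B3LYP-D3(BJ)/def2-SVP to ωB97X-D/def2-SVP//B3LYP-D3(BJ)/def2-SVP the barrier, counted from the separated molecules, rises by 3.7 kcal/mol; both barriers are in electronic energy in the gas phase.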